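Notes to self on this step, so that I can rebuild it later from the drawing alone.

Start with the groups. In `O=[C:9]=[C:7](F)F`, C7 carries two fluorines and is double-bonded to C9, and C9 carries the oxygen. In `C[C:3]#[C:1]C1CCC1`, C3 carries a methyl group, C1 carries a cyclobutyl ring, and the two are joined by the triple bond. So each partner has two unlike reacting carbons, and the labels fix who pairs with whom: the fluorinated C7 goes to the methyl-bearing C3, and the oxygen-bearing C9 goes to the cyclobutyl-bearing C1.

The whole thing as drawn: `O=[C:9]=[C:7](F)F.C[C:3]#[C:1]C1CCC1>>C[C:3]1=[C:1](C2CCC2)[C:9](=O)[C:7]1(F)F`. As drawn, from left to right, this step is a [2+2] cycloaddition of a ketene with an alkyne to a cyclobutenone.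

Bonds next. C7-C3 forms and C9-C1 forms, two new bonds in all. C7-C9 drops to a single bond. C1-C3 is drawn triple in the alkyne and double in the new ring. The product `C[C:3]1=[C:1](C2CCC2)[C:9](=O)[C:7]1(F)F` has two four-membered rings, the old cyclobutyl ring and a new one. The new one is made of C1, C3, C7 and C9. The oxygen stays on C9, the fluorines stay on C7, and the methyl group and the cyclobutyl ring stay on their own carbons.

The drawing leaves the energies and the sequence of events open, so I follow the path from the reactant end. Convention for everything below: energies are given in electronic energy at B3LYP-D3(BJ)/def2-SVP in the gas phase and a barrier is counted from the complex of the two partners, unless something else is named. Also, the bond orders are of Wiberg's kind, in the IAO basis.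

Where does the transition state lie? The transition state lies at 17% of the stretch of the path in which the bonds change. Look at C7 with C3 and at C9 with C1 there: the point at 17% of the stretch of the path in which the bonds change has an electronic energy at B3LYP-D3(BJ)/def2-SVP in the gas phase of 4.9 kcal/mol above the complex of the two partners, with 2.76 Å for C7-C3 (bond order 0.08), 1.90 Å for C9-C1 (0.38). The climb comes out as a barrier of 4.9 kcal/mol above the complex of the two partners, in electronic energy at B3LYP-D3(BJ)/def2-SVP in the gas phase. Right beside it goes a barrier of 6.9 kcal/mol above the complex of the two partners, in electronic energy at ωB97M-V/def2-TZVP//B3LYP-D3(BJ)/def2-SVP in the gas phase.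

Which of the two new bonds has come further at that saddle? At the transition state, C7-C3 is less advanced than C9-C1. And how far have the two got between them? At the transition state the two forming bonds stand, on average, at 22% of their change in bond order; under 40% counts as early and over 60% as late, so it is early; the per cent of the stretch measures something else, the place on the way.

Do C9-C1 and C7-C3 change together or one after the other? Along the path C9-C1 changes before C7-C3. Bond by bond, C9-C1 is half changed at 21% of the stretch of the path in which the bonds change. For the other one, C7-C3 is half changed at 68% of that stretch. The path runs in one stage.

Now back to C7 and C3, the pair to watch further down the path: the point at 75% of the stretch of the path in which the bonds change has an electronic energy at B3LYP-D3(BJ)/def2-SVP in the gas phase of 8.3 kcal/mol below the complex of the two partners, with 2.09 Å for C7-C3 (bond order 0.59), 1.52 Å for C9-C1 (0.89). The point at 75% of that stretch is not the path's end: its energy stands 60.0 kcal/mol above the minimum at the product end of the path. The calculation gives a reaction energy of -68.3 kcal/mol between the minima at the two ends of the path, in electronic energy at B3LYP-D3(BJ)/def2-SVP in the gas phase.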